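Let us put the whole step on the board: `COC(=O)[C:4]#[N+:8][N-:1]C.OC[C:7]#[CH:5]>>COC(=O)[c:4]1[n:8][n:1](C)[cH:5][c:7]1CO`. In the first partner, C4 carries the methyl ester group and is drawn triple-bonded to N8, which bears a formal positive charge. N1 sits next to N8, bears a formal negative charge and carries a methyl group. In the second partner, the triple bond runs between C7 and C5. C7 carries the hydroxymethyl group, and C5, at the end of the chain, carries a hydrogen.

Now we look across the arrow. The product has a five-membered ring. The ester group and the hydroxymethyl group stand on neighbouring ring carbons, and the methyl group remains on N1. Two bonds form, C4-C7 and N1-C5. At the saddle point, the reacting atoms form a ring of five atoms: C4, N8, N1, C5 and C7.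

As drawn, from left to right, this step is a 1,3-dipolar cycloaddition of a nitrile imine to an alkyne.

What should such a step cost, judged from the drawing alone? The forecaster reasoned that this dipole should be a reactive one. The forecaster expected a climb from the complex that stays beneath those of azide and nitrone cycloadditions. And how far down should the path go? The forecaster reasoned that the step should run strongly downhill because two pi bonds are traded for two sigma bonds. It reasoned that a high-energy dipole should end up as a pyrazole.

Now we turn from the drawing to the calculation, and the board needs a convention. What follows is electronic energy at ωB97M-V/def2-TZVP on geometries from B3LYP-D3(BJ)/def2-SVP in the gas phase, with each barrier counted from the complex of the two partners, wherever nothing else is named.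

How high is the saddle point? The climb comes out as a 12.7 kcal/mol barrier at ωB97M-V/def2-TZVP//B3LYP-D3(BJ)/def2-SVP in the gas phase, in electronic energy, above the complex of the two partners. The blind forecast of 12.0 kcal/mol for the barrier in electronic energy above the complex of the two partners at ωB97M-V/def2-TZVP//B3LYP-D3(BJ)/def2-SVP in the gas phase was 0.7 kcal/mol too low, which counts as a hit.

What happens if we keep the structures and change only the level? Keeping the structures of the saddle point and of the minima on both sides as B3LYP-D3(BJ)/def2-SVP gave them, the barrier in electronic energy above the complex of the two partners in the gas phase is 10.4 kcal/mol at B3LYP-D3(BJ)/def2-SVP, 14.2 kcal/mol at M06-2X/def2-TZVP, 10.7 kcal/mol at PBE0-D3(BJ)/def2-TZVP, 13.9 kcal/mol at ωB97X-D/def2-TZVP and 12.7 kcal/mol at ωB97M-V/def2-TZVP. Each of these values can be read against the first one in that row, the level that supplied the geometries. Reading along, going from B3LYP-D3(BJ)/def2-SVP to M06-2X/def2-TZVP//B3LYP-D3(BJ)/def2-SVP, in electronic energy in the gas phase, raises the barrier, counted from the complex of the two partners, by 3.8 kcal/mol. At the next entry, going from B3LYP-D3(BJ)/def2-SVP to PBE0-D3(BJ)/def2-TZVP//B3LYP-D3(BJ)/def2-SVP, in electronic energy in the gas phase, moves the barrier, counted from the complex of the two partners, by 0.3 kcal/mol: the two values count as about the same. One entry on, going from B3LYP-D3(BJ)/def2-SVP to ωB97X-D/def2-TZVP//B3LYP-D3(BJ)/def2-SVP, in electronic energy in the gas phase, raises the barrier, counted from the complex of the two partners, by 3.5 kcal/mol.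

Last comes the surrounding medium. The barrier, counted from the complex of the two partners, moves by 0.2 kcal/mol on the way from the gas phase into a conductor-like polarizable continuum model of acetonitrile, at B3LYP-D3(BJ)/def2-SVP, in electronic energy: the two values count as about the same; the barrier, counted from the complex of the two partners, moves by 0.4 kcal/mol on the way from the gas phase into the SMD (solvation model based on density) continuum model of acetonitrile, at B3LYP-D3(BJ)/def2-SVP, in electronic energy: the two values count as about the same. Then comes the second solvent, where the barrier, counted from the complex of the two partners, moves by 0.2 kcal/mol on the way from the gas phase into a conductor-like polarizable continuum model of toluene, at B3LYP-D3(BJ)/def2-SVP, in electronic energy: the two values count as about the same, and the barrier, counted from the complex of the two partners, moves by 0.5 kcal/mol on the way from the gas phase into the SMD (solvation model based on density) continuum model of toluene, at B3LYP-D3(BJ)/def2-SVP, in electronic energy: the two values count as about the same.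

Where does the step lead? The path closes with a reaction energy of -108.9 kcal/mol at B3LYP-D3(BJ)/def2-SVP in the gas phase, in electronic energy, between the minima at the two ends of the path. The same two minima give a reaction energy of -112.7 kcal/mol at ωB97M-V/def2-TZVP//B3LYP-D3(BJ)/def2-SVP in the gas phase, in electronic energy, between the minima at the two ends of the path. The blind forecast of -72.0 kcal/mol for the reaction energy in electronic energy between the minima at the two ends of the path at ωB97M-V/def2-TZVP//B3LYP-D3(BJ)/def2-SVP in the gas phase was 40.7 kcal/mol too high.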